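`C[N+:7]([C-:6](c1ccccc1F)[CH:8]=[CH2:1])=[CH2:5]>>C[N:7]1[C:6](c2ccccc2F)=[CH:8][CH2:1][CH2:5]1`

`C[N+:7]([C-:6](c1ccccc1)[CH:8]=[CH2:1])=[CH2:5]>>C[N:7]1[C:6](c2ccccc2)=[CH:8][CH2:1][CH2:5]1`

One class holds both reactions shown: taken from left to right as drawn, either one is a 1,5-electrocyclisation of a C-vinyl azomethine ylide.

The 2-fluorophenyl member and the phenyl member share one reacting chain of five labelled atoms, C1, C8, C6, N7 and C5 in that order, with a methyl group on N7. On the left-hand side of each reaction stands an open-chain molecule with a formal positive charge on N7 and a formal negative charge on C6; C8-C1 and N7-C5 are double bonds there. On the right-hand side of each reaction stands a neutral five-membered ring containing one nitrogen atom. The new bond C1-C5 forms and closes that ring. N7-C5 drops to a single bond, C8-C1 drops to a single bond, and C6-C8 rises to a double bond. The one group that is changed is the group on C6: 2-fluorophenyl in the 2-fluorophenyl member, phenyl in the phenyl member. The fluorine atom stands on a ring carbon adjacent to the ring carbon bonded to C6; the phenyl member has a hydrogen atom at that position. On the left-hand side, the group sits on the negatively charged C6, an atom whose bonds change. On the right-hand side, it sits on the same atom, now one end of the double bond C6-C8 and a member of the new ring.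

The four numbers rest on the structures optimised at B3LYP-D3(BJ)/def2-SVP, on which the harmonic frequencies are computed at the same level; the level B3LYP-D3(BJ)/def2-SVP and the gas phase are common to the four reaction energies; either member's reaction energy is a difference between the reactant and the product, each at its lowest located minimum: right-hand side less left-hand side; a difference of 1.0 kcal/mol or less is too close to call; above that, the lower reaction energy is the more negative or less positive one; in the free energies the temperature is 298.15 K and each molecule is an ideal gas at 1 atm.

In electronic energy the 2-fluorophenyl member shows a reaction energy of -36.6 kcal/mol, the phenyl member one of -38.7 kcal/mol: a difference of 2.1 kcal/mol, and the phenyl member lies lower.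

The reaction energies in free energy are -34.1 kcal/mol (the 2-fluorophenyl member) and -35.9 kcal/mol (the phenyl member): the phenyl member is lower in reaction energy by 1.8 kcal/mol.

On paper, the phenyl member's reaction forwards and the 2-fluorophenyl member's backwards add up to an exchange, whose energy is the phenyl member's reaction energy less the 2-fluorophenyl member's.

From electronic energy to free energy, +2.5 kcal/mol is the shift of the 2-fluorophenyl member's reaction energy and +2.8 kcal/mol that of the phenyl member's; with its sign, the difference is -2.1 kcal/mol before and -1.8 kcal/mol after the change, 0.3 kcal/mol apart.

Within the class (122 counted pairs from 78 reactions), this change of the kind of energy shifts a reaction energy by 2.7 kcal/mol and the difference within a pair by 0.3 kcal/mol, median sizes; in eight pairs out of ten the difference changes by at most 0.9 kcal/mol; for the 107 pairs that can be ranked in electronic energy, the ranking in free energy is the same in 100, reversed in none and too close to call in 7; that count includes this pair.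

In the case of one more pair from this class, the difference in free energy can be put equal to the one in electronic energy, a rule that is off by 0.9 kcal/mol or less eight times out of ten; in 100 of the 107 ranked pairs the lower member stays the same; for a single reaction energy the median shift is 2.7 kcal/mol, two times the difference's 0.3 kcal/mol or more; whether the harmonic treatment is right in itself, these counts do not say.

In this pair the difference changes by 0.3 kcal/mol, within the rule's 0.9 kcal/mol; in electronic energy as in free energy, the lower reaction energy belongs to the phenyl member.

How often such an estimate holds was counted on some computed cases of the class; for further cases it may hold less often.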